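On seeing `CNC(=O)c1sc(-c2ccc(Cl)cc2)nc1/[CH:7]=[N:8]\c1ccc(F)cc1.O=[C:3]([C@H]1CCC[N:1]1[C:2]1=[CH:4]CCCC1)[OH:5]>>CNC(=O)c1sc(-c2ccc(Cl)cc2)nc1[C@H:7]([NH:8]c1ccc(F)cc1)[C@H:4]1CCCC/[C:2]1=[N+:1]1/CCC[C@@H]1[C:3](=O)[O-:5]`, the forecaster pictured a compact cyclic arrangement of the reacting atoms. The reaction is an addition of a proline enamine to an imine. In the substrate, C7 and N8 share a double bond. C7 stands on a thiazole ring that also carries an amide group and a chlorophenyl group, and N8 carries a fluorophenyl group. The cyclohexanone proline enamine joins a five-membered ring to a six-membered ring through its nitrogen. C2 and C4 share the double bond of the enamine, N1 stands on C2, and C3, O5 and H5 belong to the carboxylic acid group. Two bonds form, C7-C4 and N8-H5, and H5-O5 breaks. C2-C4 drops to a single bond, N1-C2 rises to a double bond and C7-N8 drops to a single bond. The product carries a formal positive charge on N1 and a formal negative charge on O5. We ran OrbMol v2, a neural network potential.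

The forecaster reasoned that the thiazole ring with its amide group would make C7 more electrophilic. It thought that the fluorophenyl group would leave N8 only moderately basic. It also argued that the basicity of N8 would rise sharply as C7-C4 formed and negative charge built on that nitrogen. The forecaster judged that separating charge without solvent would be costly, and that the acid proton would be needed to neutralize the charge on N8. The forecaster concluded that proton transfer would be well advanced at the transition state. H5 was expected to sit somewhat closer to O5 than to N8, with H5-O5 clearly stretched and N8-H5 substantially formed. The transfer should remain short of complete. On the energy, the forecaster reasoned that an intrinsic cost would remain, because the zwitterionic product would be poorly stabilized. It reasoned that two such large partners would gain considerable attraction on association, and that this attraction would offset much of that cost. The forecaster concluded that the transition state would lie only slightly above the separated reactants.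

The scale is gas-phase electronic energy, and a barrier counts from the separated molecules, where nothing else is named. For the step as a whole the calculation gives a reaction energy of -20.3 kcal/mol between the separate, relaxed molecules of the two sides. Only one starting conformer was followed. The height of the saddle point comes out as a 2.4 kcal/mol barrier. The blind forecast of 5.0 kcal/mol for the barrier proved 2.6 kcal/mol too high. One correction fitted to DFT is in the numbers, the saddle point lowered by three tenths of a kcal/mol.

The bond between the two molecules shows C7-C4 at 2.20 Å at the transition state and C7-C4 at 1.56 Å at the product end of the path. The Wiberg bond orders come from GFN2-xTB. The same bond appears as C7-C4 with a bond order of 0.34 at the transition state. The neighbouring bonds of the enamine and the imine appear as C2-C4 with a bond order of 1.33, N1-C2 with a bond order of 1.39 and C7-N8 with a bond order of 1.36. The carboxyl group has O5-C3 with a bond order of 1.43. Two bonds to H5 remain to be described. Their bond orders give N8-H5 with a bond order of 0.79 and H5-O5 with a bond order of 0.10.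

The bond from nitrogen to the proton shows N8-H5 at 1.05 Å. The forecast of 1.34 Å for N8-H5 proved 0.29 Å too long. Next comes N8-H5 at 1.02 Å at the product end of the path. The carboxylic acid group shows H5-O5 at 0.98 Å at the reactant end of the path. Next comes H5-O5 at 1.61 Å at the transition state. The forecast of 1.18 Å for H5-O5 proved 0.43 Å too short. The potential was trained on ωB97M-V/def2-TZVPD.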